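How far along its path does the saddle point lie when this nitrone adds to this alkyne, and does the step go with its class?

Let us begin with the ring of atoms in which the bonds change, and for that we need the reaction as drawn: `CC[N+:2](=[CH2:3])[O-:8].FC(F)(F)[C:7]#[CH:6]>>CC[N:2]1[CH2:3][CH:6]=[C:7](C(F)(F)F)[O:8]1`. At the saddle point the reacting atoms N2, C3, C6, C7 and O8 form a ring of five atoms. Three of these atoms come from one molecule and two from the other.

The molecule that supplies the three is the nitrone, `[CH2:3]=[N+:2]([O-:8])CC`. Its reacting atoms run in a chain: C3, N2, O8. N2 carries a formal positive charge and an ethyl group. O8 carries a formal negative charge and is bonded to N2 alone. C3 is a methylene end, doubly bonded to N2. The partner is the alkyne, `[CH:6]#[C:7]C(F)(F)F`, with a triple bond between C6 and C7. C6 is the terminal carbon and bears one hydrogen. C7 bears the trifluoromethyl group, so three fluorine atoms stand on the carbon next to C7. The product is `CCN1CC=C(C(F)(F)F)O1`.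

As drawn, from left to right, this step is a 1,3-dipolar cycloaddition of a nitrone to an alkyne.

Now let us read the bonds off the two sides, atom by atom. Two bonds form. C3-C6 joins the methylene end of the nitrone to the hydrogen-bearing carbon of the alkyne, and O8-C7 joins the oxygen to the carbon that holds the trifluoromethyl group. Each new bond links one atom of the nitrone to one atom of the alkyne, and the chain of three atoms and the two alkyne carbons thereby close into one ring. C3-N2 drops to a single bond, and C3 stands in the product as a ring methylene between N2 and C6. C6-C7 is drawn as a triple bond on the left and as a double bond on the right. C6 keeps its hydrogen, C7 keeps its trifluoromethyl group and N2 keeps its ethyl group. The product shows no formal charges: N2 is bonded to C3, O8 and the ethyl group, and O8 is bonded to N2 and C7.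

How far a bond has come means the share that it has made of its change in Wiberg bond order between the path's two ends; energies are electronic, at B3LYP-D3(BJ)/def2-SVP, in the gas phase, counted from the complex of the two partners. 9.3 kcal/mol up to the saddle point, -48.2 kcal/mol from end to end of the path. The saddle point in numbers: C3-C6 2.21 Å (bond order 0.34) and O8-C7 2.10 Å (bond order 0.30). There the two forming bonds have come 30% of their way on the mean; in its class, 223 steps computed alike, the median is 31% and eight of ten lie between 28% and 33%: this step lies inside that span. Halved at the median of their reaction energies, -43.3 kcal/mol, these steps show a median of 29% at the saddle points of the more downhill half and of 32% in the other half: in this class the bonds have come less far at the saddle points of the more downhill steps; this step is of the more downhill half. Over 87 classes computed alike the classes' saddle points lie at a median of 27% in the most downhill third of the classes, by their median reaction energies (-107.9 kcal/mol to -31.5 kcal/mol), of 39% in the middle third and of 51% in the third at the uphill end (-9.5 kcal/mol to +39.7 kcal/mol); this step's class, at -43.3 kcal/mol, stands in the first third; for related steps textbooks know this direction, the more downhill the earlier the saddle point, as the Hammond postulate. Within 3 points of the median of this step's class: there lie eight of ten or more of its steps, and so much a next step of the class has to allow for; less far the more downhill that next step is.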